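`C[c:3]1[n:2][n:7](-c2ccccc2Cl)[c:6](=O)[o:4]1`

Start with what hangs on the ring. C3 carries a methyl group and has N2 and O4 as its ring neighbours. N7 carries an ortho-chlorophenyl ring and sits between N2 and C6. C6 carries the carbonyl oxygen and is bonded to O4. The drawn ring has five atoms, and the chlorine stands on the aryl ring next to the carbon attached to N7.

The step as drawn is `C[c:3]1[n:2][n:7](-c2ccccc2Cl)[c:6](=O)[o:4]1>>C[C:3]#[N+:2][N-:7]c1ccccc1Cl.O=[C:6]=[O:4]`. The step drawn here, read from left to right, is a loss of carbon dioxide from a 1,3,4-oxadiazol-2(3H)-one to a nitrile imine.

Two ring bonds must break: C3-O4 and N7-C6. C6 keeps O4 and its carbonyl oxygen, and these three atoms form the carbon dioxide on the right. C3, N2 and N7 stay joined in a chain, and the drawing shows a triple bond between C3 and N2.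

From these structures the forecaster reasoned that lone-pair delocalization from N7 into the carbonyl should make N7-C6 resist stretching. It thought that C3-O4 would be the weaker and more polar link, since C3 could gain triple-bond character toward N2. It therefore expected C3-O4 to lengthen first. The forecaster expected a single stage through one transition state, with the two bonds breaking out of step. The forecaster reasoned that the products should lie clearly above the reactant in electronic energy, so the transition state should look like the products and come late. The forecaster argued that this step should need strong heating and should have a barrier to match.

Now to the calculation. For its numbers, the level is B3LYP-D3(BJ)/def2-SVP in the gas phase and the energies are given in electronic energy, unless something else is named; a barrier is counted from the minimum at the reactant end of the path. The charges are IAO charges and the bond orders are of Wiberg's kind, in the IAO basis.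

Follow C3-O4 and N7-C6 along the path: at 1% of the stretch of the path in which the bonds change the electronic energy at B3LYP-D3(BJ)/def2-SVP in the gas phase is 8.2 kcal/mol above the minimum at the reactant end of the path, with C3-O4 at 1.48 Å (bond order 0.96), N7-C6 at 1.41 Å (1.07).

Where does the transition state lie?

The transition state lies at 55% of the stretch of the path in which the bonds change. The blind forecast that the transition state would be late holds: judged by how far the bond changes have come at the transition state, 69% on average (under 40% early, over 60% late), the transition state is late; the per cent of the stretch says where it lies on the way, which is another measure.

How high is it? The climb comes out as a barrier in electronic energy above the minimum at the reactant end of the path at ωB97M-V/def2-TZVP//B3LYP-D3(BJ)/def2-SVP in the gas phase that comes to 56.9 kcal/mol. Beside it stands a barrier in electronic energy above the minimum at the reactant end of the path at B3LYP-D3(BJ)/def2-SVP in the gas phase that comes to 50.7 kcal/mol. The blind forecast of 38.0 kcal/mol for the barrier in electronic energy above the minimum at the reactant end of the path at B3LYP-D3(BJ)/def2-SVP in the gas phase was 12.7 kcal/mol too low.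

Do C3-O4 and N7-C6 change together or one after the other?

C3-O4 reaches half of its change at 30% of the stretch of the path in which the bonds change, and N7-C6 reaches half of its change at 53% of that stretch. At the transition state, N7-C6 is less advanced than C3-O4. The blind forecast that C3-O4 would change before N7-C6 along the path holds: along the path N7-C6 lags behind C3-O4. On the shape of the path, the forecast that the path would run in one stage holds: the path runs in one stage.

Now back to C3-O4 and N7-C6: at 99% of the stretch of the path in which the bonds change the electronic energy at B3LYP-D3(BJ)/def2-SVP in the gas phase is 42.4 kcal/mol above the minimum at the reactant end of the path, with C3-O4 at 2.75 Å (bond order 0.01), N7-C6 at 2.24 Å (0.13).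

At 99% of that stretch the path is not yet at its end: the energy there lies 7.5 kcal/mol above the minimum at the product end of the path. The step has a reaction energy in electronic energy between the minima at the two ends of the path at B3LYP-D3(BJ)/def2-SVP in the gas phase that comes to 34.9 kcal/mol.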